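`CC[C:8](=[O:9])[N:6](C)[Si:7](C)(C)C>>CC/[C:8]([O:9][Si:7](C)(C)C)=[N:6]\C`

`C[N:6]([CH:8]=[O:9])[Si:7](C)(C)C>>C/[N:6]=[CH:8]/[O:9][Si:7](C)(C)C`

As drawn, from left to right, either reaction is a 1,3-shift of a silyl group from nitrogen to oxygen.

Both reactions share one reacting core: the nitrogen N6 bears a methyl group and a trimethylsilyl group, attached through Si7, and N6 is bonded to the carbonyl carbon C8, which has a double bond to O9. The molecule of the ethyl member is an amide of propanoic acid, and that of the hydrogen member is an amide of formic acid. The bond changes are the same in both reactions. Si7-O9 forms and Si7-N6 breaks. In the drawn products, N6-C8 rises to a double bond and C8-O9 drops to a single bond. The one group that differs is the substituent on C8: an ethyl group in the ethyl member, a hydrogen atom in the hydrogen member. C8 is bonded directly to both N6 and O9, the two atoms at which the bonds to Si7 break and form, and it takes part in neither of those bonds itself. Each product is a silyl imidate: O9 bears the trimethylsilyl group, N6 bears the methyl group, and C8 keeps its ethyl group or its hydrogen atom.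

Both media use one set of geometries, optimised in the gas phase; the barriers are given in electronic energy, all of them at B3LYP-D3(BJ)/def2-SVP; the zero of both barriers is the reactant at its lowest located minimum; gaps of 1.0 kcal/mol or less are left uncalled. The ethyl member comes to a barrier of 18.3 kcal/mol in the gas phase, the hydrogen member to one of 21.4 kcal/mol; the ethyl member's is the lower by 3.1 kcal/mol. In a conductor-like polarizable continuum model of toluene, the ethyl member has a barrier of 18.8 kcal/mol and the hydrogen member one of 22.0 kcal/mol, a gap of 3.2 kcal/mol with the ethyl member as the lower. From the gas phase to the conductor-like model of toluene the ethyl member's barrier moves by +0.5 kcal/mol and the hydrogen member's by +0.6 kcal/mol; the gap, the hydrogen member's barrier less the ethyl member's, goes from +3.1 kcal/mol to +3.2 kcal/mol: a move of 0.1 kcal/mol. Among 244 counted pairs that 171 reactions of the class form, barriers move by 0.4 kcal/mol in the median, gaps by 0.1 kcal/mol, each taken without its sign; in eight of ten pairs the gap moves by 0.3 kcal/mol at most; where the gap is called in the gas phase, in 162 pairs, the order holds in the conductor-like model of toluene in 155, turns in none and is too close to call in 7; the count takes in this pair too. Should a further pair of this class come up, the gap in the conductor-like model of toluene is estimated as the gap in the gas phase, plus or minus 0.3 kcal/mol in eight cases of ten; a single barrier is another matter: its median move, 0.4 kcal/mol, is at least twice the gap's, 0.1 kcal/mol; the 0.3 kcal/mol comes from the spread of the gaps' moves and says nothing of the error of the continuum model. Worked on this pair: a move of 0.1 kcal/mol, within the allowance of 0.3 kcal/mol; the ethyl member has the lower barrier in the gas phase and in the conductor-like model of toluene alike: the order holds.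

How often such an estimate holds was counted on some computed cases of the class; for further cases it may hold less often.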